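`C[C:9]1(C)[N:3]=[N:8][C:7]2(CCC2)[S:1]1`

I start with the drawing. C9 carries two methyl groups. C7 is a spiro carbon, shared with a cyclobutane ring. S1 links C9 and C7. On the other side, N3 is bonded to C9, N8 is bonded to C7, and a double bond joins N3 and N8. The central ring has five members. I write the step out: `C[C:9]1(C)[N:3]=[N:8][C:7]2(CCC2)[S:1]1>>C[C:9](C)=[S+:1][C-:7]1CCC1.[N:3]#[N:8]`. The step drawn here, read from left to right, is a loss of dinitrogen from a 2,5-dihydro-1,3,4-thiadiazole to a reactive thiocarbonyl ylide, which goes on to a thiirane in the Barton-Kellogg olefination.

Now the bonds, straight from the drawing. C9-N3 breaks. N8-C7 breaks. N3-N8 goes from double to triple as drawn. C9-S1 rises to a double bond. Dinitrogen leaves, and C9, S1 and C7 remain as a three-atom chain.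

What could be guessed from this alone? The forecaster reasoned that the alkyl groups on both ends would stabilize the emerging dipole. It expected a barrier below that of an unsubstituted ring. The forecaster thought that the new triple bond would compensate for the two carbon-nitrogen bonds lost. It expected the step to be slightly downhill in electronic energy.

I need a convention before I quote anything. Energies are given in electronic energy at ωB97M-V/def2-TZVP//B3LYP-D3(BJ)/def2-SVP in the gas phase, unless something else is named, and a barrier is counted from the reactant at its lowest located minimum.

How high is the saddle point? The calculation finds a barrier in electronic energy above the reactant at its lowest located minimum at ωB97M-V/def2-TZVP//B3LYP-D3(BJ)/def2-SVP in the gas phase that comes to 34.8 kcal/mol. On the height of that climb, the blind forecast of 27.0 kcal/mol for the barrier in electronic energy above the reactant at its lowest located minimum at ωB97M-V/def2-TZVP//B3LYP-D3(BJ)/def2-SVP in the gas phase came out 7.8 kcal/mol too low.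

That is the bare figure. I go through the other kinds of energy one at a time. With zero-point energy I write down a barrier in electronic energy with zero-point energy above the reactant at its lowest located minimum at ωB97M-V/def2-TZVP//B3LYP-D3(BJ)/def2-SVP in the gas phase that comes to 31.9 kcal/mol. Enthalpy brings a barrier in enthalpy above the reactant at its lowest located minimum at ωB97M-V/def2-TZVP//B3LYP-D3(BJ)/def2-SVP in the gas phase that comes to 32.4 kcal/mol. The harmonic free energy gives a barrier in free energy (harmonic, 1 atm) above the reactant at its lowest located minimum at ωB97M-V/def2-TZVP//B3LYP-D3(BJ)/def2-SVP in the gas phase that comes to 31.6 kcal/mol.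

Next come the soft vibrations. The treatment after Grimme gives each vibration an entropy between that of a harmonic oscillator and that of a free rotor, closer to the rotor the softer the vibration, while zero-point energy and enthalpy stay harmonic. That treatment yields a barrier in free energy (low modes after Grimme, 1 atm) above the reactant at its lowest located minimum at ωB97M-V/def2-TZVP//B3LYP-D3(BJ)/def2-SVP in the gas phase that comes to 31.4 kcal/mol.

Now the standard state. Changing it leaves me with a barrier in free energy (low modes after Grimme, 1 M) above the reactant at its lowest located minimum at ωB97M-V/def2-TZVP//B3LYP-D3(BJ)/def2-SVP in the gas phase that comes to 31.4 kcal/mol. The harmonic counterpart is a barrier in free energy (harmonic, 1 M) above the reactant at its lowest located minimum at ωB97M-V/def2-TZVP//B3LYP-D3(BJ)/def2-SVP in the gas phase that comes to 31.6 kcal/mol.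

I go back to the bare energy, keep the geometries and change the level. Keeping the structures of the saddle point and of the minima on both sides as B3LYP-D3(BJ)/def2-SVP gave them, the barrier in electronic energy above the reactant at its lowest located minimum in the gas phase is 30.1 kcal/mol at B3LYP-D3(BJ)/def2-SVP, 34.4 kcal/mol at M06-2X/6-311+G(d,p), 36.4 kcal/mol at ωB97X-D/6-311+G(d,p), 34.8 kcal/mol at ωB97X-D/def2-TZVP and 34.8 kcal/mol at ωB97M-V/def2-TZVP. I take the shifts one by one. Set against B3LYP-D3(BJ)/def2-SVP, M06-2X/6-311+G(d,p)//B3LYP-D3(BJ)/def2-SVP raises the barrier, counted from the reactant at its lowest located minimum, by 4.3 kcal/mol, both in electronic energy in the gas phase. Next, set against B3LYP-D3(BJ)/def2-SVP, ωB97X-D/6-311+G(d,p)//B3LYP-D3(BJ)/def2-SVP raises the barrier, counted from the reactant at its lowest located minimum, by 6.3 kcal/mol, both in electronic energy in the gas phase. And the third: set against B3LYP-D3(BJ)/def2-SVP, ωB97X-D/def2-TZVP//B3LYP-D3(BJ)/def2-SVP raises the barrier, counted from the reactant at its lowest located minimum, by 4.7 kcal/mol, both in electronic energy in the gas phase.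

One last set of shifts remains. Going from the gas phase to a conductor-like polarizable continuum model of toluene at B3LYP-D3(BJ)/def2-SVP, in electronic energy, moves the barrier, counted from the reactant at its lowest located minimum, by 0.8 kcal/mol, which counts as about the same. Then, going from the gas phase to the SMD (solvation model based on density) continuum model of toluene at B3LYP-D3(BJ)/def2-SVP, in electronic energy, raises the barrier, counted from the reactant at its lowest located minimum, by 1.2 kcal/mol. The next entry is this: going from the gas phase to a conductor-like polarizable continuum model of acetonitrile at B3LYP-D3(BJ)/def2-SVP, in electronic energy, raises the barrier, counted from the reactant at its lowest located minimum, by 1.3 kcal/mol. To finish the set, going from the gas phase to the SMD (solvation model based on density) continuum model of acetonitrile at B3LYP-D3(BJ)/def2-SVP, in electronic energy, raises the barrier, counted from the reactant at its lowest located minimum, by 1.8 kcal/mol.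

Where does the step lead? The path ends with a reaction energy in electronic energy between the minima at the two ends of the path at ωB97M-V/def2-TZVP//B3LYP-D3(BJ)/def2-SVP in the gas phase that comes to 15.9 kcal/mol. I also note a reaction energy in electronic energy between the minima at the two ends of the path at B3LYP-D3(BJ)/def2-SVP in the gas phase that comes to 16.5 kcal/mol. The calculation adds a reaction energy in electronic energy between the separate, relaxed molecules of the two sides at ωB97M-V/def2-TZVP//B3LYP-D3(BJ)/def2-SVP in the gas phase that comes to 18.1 kcal/mol. The blind forecast of -5.0 kcal/mol for the reaction energy in electronic energy between the separate, relaxed molecules of the two sides at ωB97M-V/def2-TZVP//B3LYP-D3(BJ)/def2-SVP in the gas phase came out 23.1 kcal/mol too low.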